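The bonds to be made and broken can be read off the labels in `COc1cc(/C=C/C(=O)N(Cc2ccc(Br)cc2)C(=O)[C:5](C)=[CH2:2])cc(OC)c1OC.F[C:4](F)F>>COc1cc(/C=C/C(=O)N(Cc2ccc(Br)cc2)C(=O)[C:5](C)[CH2:2][C:4](F)(F)F)cc(OC)c1OC`. C2-C4 forms, between the methylene carbon C2 of the substrate and C4 of the trifluoromethyl radical. C2-C5 turns into a single bond. Nothing else is drawn as changing at these atoms. The change drawn is an attack of a carbon radical on the methylene carbon of an alkene that bears a carbonyl group.

What sits on the reacting atoms? C4 carries three fluorine atoms, and C2 carries two hydrogens. C5 carries a methyl group and a carbonyl group. That carbonyl group is bonded to a nitrogen, which also bears a bromobenzyl group and a second carbonyl group. The second carbonyl group is joined to another carbon-carbon double bond bearing a trimethoxyphenyl ring, and this double bond is drawn unchanged. In the product the radical centre is C5.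

How far apart are C2 and C4 at the saddle, and what has become of C2-C5 there? The computed saddle point shows C2-C4 of length 2.42 Å in the transition state and a C2-C5 distance of 1.34 Å at the transition state.

What do the two sides show for comparison? Beside these stand a C2-C5 distance of 1.33 Å at the path's reactant end and a C2-C5 distance of 1.49 Å at the product end of the path. The new bond comes to a C2-C4 distance of 1.52 Å at the end of the path.

How large is the barrier, and what energy separates the two sides? For this step, gas-phase electronic energy is meant, counted from the complex of both partners. The source of both energies and geometries is OrbMol v2, which is a neural network potential. The calculation puts the step at a barrier of 2.6 kcal/mol. The step closes with a reaction energy of -41.3 kcal/mol from the first minimum to the last. The barrier counts from a single arrangement and conformer of the partners, and a lower one is not ruled out. The potential imitates ωB97M-V in def2-TZVPD.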